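The step as drawn is `FC(F)(F)c1ccc([C:4]([CH:5]=[C:6]=[O:8])=[O:10])cc1.C[C:2]#[CH:9]>>C[c:2]1[o:10][c:4](-c2ccc(C(F)(F)F)cc2)[cH:5][c:6](=[O:8])[cH:9]1`. On the left, C4 is a ketone carbon: it bears the carbonyl oxygen O10 and an aryl ring with a trifluoromethyl group para to C4. Next to it stands C5, which carries one hydrogen and is double-bonded to the ketene carbon C6, and C6 in turn carries O8. In the alkyne, C2 bears the methyl group and C9 bears a hydrogen. Two bonds form, O10-C2 and C6-C9. C4-C5 rises to a double bond, while O10-C4 and C5-C6 drop to single bonds and C2-C9 drops from a triple to a double bond. The product has a six-membered ring with one oxygen in it, and the aryl group and the methyl group stand on the two carbons next to that oxygen.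

As drawn, from left to right, this step is a [4+2] cycloaddition of an alpha-oxoketene with an alkyne to a 4H-pyran-4-one.

The forecaster reasoned that the aryl group would draw electrons out of the four-atom unit and make it a better acceptor toward the alkyne. That pull should trim the barrier. The forecaster pictured a flat approach that would let the in-plane ketene orbital take part; such an approach should ease the barrier for an unactivated alkyne. The change of a ketene pi bond and an alkyne pi bond into two sigma bonds should be strongly downhill. The conjugated ring and its carbonyl, which the forecaster mistook for a new one though it is already present in the ketene, should add to that release of energy.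

What follows is electronic energy at ωB97M-V/def2-TZVP on geometries from B3LYP-D3(BJ)/def2-SVP in the gas phase wherever nothing else is named, with each barrier counted from the separated molecules. On this count the calculation yields a barrier in electronic energy above the separated molecules at ωB97M-V/def2-TZVP//B3LYP-D3(BJ)/def2-SVP in the gas phase that comes to 19.3 kcal/mol. The blind forecast of 22.0 kcal/mol for the barrier in electronic energy above the separated molecules at ωB97M-V/def2-TZVP//B3LYP-D3(BJ)/def2-SVP in the gas phase lies 2.7 kcal/mol over the calculated value.

The complex of the two partners is a second starting point, and from there the calculation has a barrier in electronic energy above the complex of the two partners at ωB97M-V/def2-TZVP//B3LYP-D3(BJ)/def2-SVP in the gas phase that comes to 23.2 kcal/mol. How far apart do the two zeros lie? Counted from the complex of the two partners the barrier in electronic energy at B3LYP-D3(BJ)/def2-SVP in the gas phase is 5.5 kcal/mol higher than counted from the separated molecules. One caution: in a basis of this size each partner borrows the other's basis functions once the two are close, which lowers the complex and the transition state by a few kcal/mol against the separated molecules (basis-set superposition).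

The next question concerns the method applied to the same structures. Keeping the structures of the saddle point and of the minima on both sides as B3LYP-D3(BJ)/def2-SVP gave them, the barrier in electronic energy above the separated molecules in the gas phase is 11.6 kcal/mol at B3LYP-D3(BJ)/def2-SVP, 14.9 kcal/mol at B3LYP-D3(BJ)/def2-TZVP, 19.9 kcal/mol at M06-2X/def2-TZVP, 16.8 kcal/mol at ωB97X-D/def2-SVP and 19.3 kcal/mol at ωB97M-V/def2-TZVP. Each shift can also be stated on its own. Set against B3LYP-D3(BJ)/def2-SVP, B3LYP-D3(BJ)/def2-TZVP//B3LYP-D3(BJ)/def2-SVP raises the barrier, counted from the separated molecules, by 3.3 kcal/mol, both in electronic energy in the gas phase. In the same comparison, set against B3LYP-D3(BJ)/def2-SVP, ωB97X-D/def2-SVP//B3LYP-D3(BJ)/def2-SVP raises the barrier, counted from the separated molecules, by 5.2 kcal/mol, both in electronic energy in the gas phase. Finally, set against B3LYP-D3(BJ)/def2-SVP, M06-2X/def2-TZVP//B3LYP-D3(BJ)/def2-SVP raises the barrier, counted from the separated molecules, by 8.3 kcal/mol, both in electronic energy in the gas phase.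

Solvent shifts come last. Going from the gas phase to a conductor-like polarizable continuum model of acetonitrile at B3LYP-D3(BJ)/def2-SVP, in electronic energy, raises the barrier, counted from the separated molecules, by 2.5 kcal/mol, and going from the gas phase to the SMD (solvation model based on density) continuum model of acetonitrile at B3LYP-D3(BJ)/def2-SVP, in electronic energy, raises the barrier, counted from the separated molecules, by 2.0 kcal/mol. For the other solvent, going from the gas phase to a conductor-like polarizable continuum model of toluene at B3LYP-D3(BJ)/def2-SVP, in electronic energy, raises the barrier, counted from the separated molecules, by 1.3 kcal/mol, and going from the gas phase to the SMD (solvation model based on density) continuum model of toluene at B3LYP-D3(BJ)/def2-SVP, in electronic energy, moves the barrier, counted from the separated molecules, by 0.8 kcal/mol, which counts as about the same.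

The step leads to the pyranone. The path ends with a -53.7 kcal/mol reaction energy in electronic energy between the minima at the two ends of the path at ωB97M-V/def2-TZVP//B3LYP-D3(BJ)/def2-SVP in the gas phase. The step shows a -58.3 kcal/mol reaction energy in electronic energy between the minima at the two ends of the path at B3LYP-D3(BJ)/def2-SVP in the gas phase. Its balance is a -57.6 kcal/mol reaction energy in electronic energy between the separate, relaxed molecules of the two sides at ωB97M-V/def2-TZVP//B3LYP-D3(BJ)/def2-SVP in the gas phase. The blind forecast of -60.0 kcal/mol for the reaction energy in electronic energy between the separate, relaxed molecules of the two sides at ωB97M-V/def2-TZVP//B3LYP-D3(BJ)/def2-SVP in the gas phase lies 2.4 kcal/mol under the calculated value.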